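Which groups sit on the reacting atoms of `CCC(=O)[N-:7][N+:1](C)=[CH2:9].Cl[C:8]#[CH:4]>>CCC(=O)[N:7]1[N:1](C)[CH2:9][C:8](Cl)=[CH:4]1`? The molecule `[CH2:9]=[N+:1](C)[N-:7]C(=O)CC` offers a chain of three reacting atoms: N7, N1 and C9. N7 carries the propanoyl group, bound through its carbonyl carbon, and a formal negative charge. N1 carries a methyl group and a formal positive charge. C9 is a methylene end, joined to N1 by a double bond, and it bears two hydrogens. The molecule `[CH:4]#[C:8]Cl` offers two reacting atoms, C8 and C4, joined by a triple bond. C8 bears the chlorine, and C4 bears a single hydrogen.

The step drawn here, read from left to right, is a 1,3-dipolar cycloaddition of an azomethine imine to an alkyne.

Which atoms meet? Two bonds form, and each joins an end of the three-atom chain to a carbon of the alkyne. C9-C8 is the new bond between the methylene end and the carbon that bears the chlorine. N7-C4 is the new bond between the nitrogen that bears the propanoyl group and the carbon that bears the hydrogen.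

What becomes of the bonds already present? C9-N1 drops to a single bond. C8-C4, a triple bond in the alkyne, is a double bond in the product. Neither of these two is lost, so the drawing shows no bond that breaks. The link between the two nitrogens is drawn single on both sides of the arrow. The carbon-chlorine bond, the methyl group and the propanoyl group all pass through the step unchanged.

What does the product look like? The structure `CCC(=O)[N:7]1[CH:4]=[C:8](Cl)[CH2:9][N:1]1C` holds a five-membered ring with its two nitrogens side by side. Going round it, the atoms run N7, N1, C9, C8, C4 and back to N7. The formal charges on N7 and N1 are gone from the drawing.

Where does each group end up? The propanoyl group stays on N7 and the methyl group stays on N1, so the two substituted nitrogens are neighbours in the ring. C9 is now a ring methylene between N1 and C8. The chlorine stays on C8, one end of the ring's double bond, and the hydrogen stays on C4, the other end, which is bound to N7.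

Energies are electronic, at B3LYP-D3(BJ)/def2-SVP in the gas phase, counted from the complex of the two partners; how far a bond has come means the share made of its change in Wiberg bond order between the path's two ends. The step has a barrier of 11.4 kcal/mol and a reaction energy of -64.4 kcal/mol. The saddle point in numbers: C9-C8 2.30 Å (bond order 0.26) and N7-C4 2.33 Å (bond order 0.23).

There the two forming bonds have come 22% of their way on the mean; in its class, 57 steps computed alike, the median is 24% and eight of ten lie between 23% and 26%: this step lies at the lower edge of that span, within a point of its end. Of these steps the half with a reaction energy of -58.7 kcal/mol or under has its saddle points at a median of 24%, the other half at 25%: within a point of each other: in this class the two halves do not part; this step is of the more downhill half. Three classes computed alike, in the order of their median reaction energies, each with that median and with the median of how far the bonds have come at its saddle points: this step's own class, 57 steps: -58.7 kcal/mol, 24%; 209 steps of the kind a four-electron ring opening of a 2H-oxete: -27.6 kcal/mol, 48%; 73 steps of the kind a 1,5-shift of an acyl group between the two oxygens of an enol ester of a 1,3-dicarbonyl compound: +0.3 kcal/mol, 50%. On a next step of this step's class allow for 2 points to either side of the class's median: eight of ten or more of its steps lie within that.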